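Notes to self, this reaction: `[H]/[N:4]=[NH+:9]\[CH2-:1].C[CH2:3][C:5](=O)O>>C[CH2:3][CH2:1][NH:9][NH:4][C:5](=O)O`. The forecaster's first thought on seeing these structures was that C1 would attack C3 in one motion, with C3-C5 stretching and N4 catching C5 as it left.

Names before anything else: partner A is `[H]/[N:4]=[NH+:9]\[CH2-:1]`, which bears C1, N4 and N9, and partner B is `C[CH2:3][C:5](=O)O`, which bears C3 and C5. Now the plain reading of the drawing. C1 is a methylene end with a formal negative charge, and it is attached to N9, which holds the formal positive charge. N9 is double bonded to N4, and N4 carries a hydrogen. In the other molecule, C3 is a methylene bearing a methyl group, and C5 is the carbon of the carboxyl group. C1-C3 and N4-C5 form, C3-C5 breaks, and N4-N9 drops to a single bond. The reacting atoms make a ring of five atoms at the transition state. The product is an open chain running from C3 through C1, N9 and N4 to C5.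

The forecaster reasoned that the carboxyl group would make C5 electrophilic. It thought that N4-C5 should develop early, like a partial addition to the carbonyl, and should come close to a lengthened single bond. The forecaster expected C1-C3 to be much less formed, like a carbon displacement caught partway along. The forecaster judged the transition state central, with one bond nearly made, one partly made and C3-C5 substantially stretched. For the energy, the forecaster argued that displacing a carbon leaving group at the unactivated saturated C3 would be intrinsically costly. It reasoned that breaking an unactivated carbon-carbon sigma bond in a concerted cycle would be expensive even with a strong carbanion nucleophile.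

Now the calculation, starting with the bond to nitrogen. The optimised structure has an N4-C5 distance of 1.53 Å at the transition state, and the path ends with an N4-C5 distance of 1.36 Å at the product end of the path. The blind forecast of 1.65 Å for N4-C5 at the transition state is 0.12 Å longer than the calculated value and counts as a hit.

Next, the carbon-carbon bond that forms, where the calculation has a C1-C3 distance of 2.60 Å and then a C1-C3 distance of 1.54 Å at the product end of the path. The blind forecast of 2.15 Å for C1-C3 at the transition state is 0.45 Å shorter than the calculated value.

The bond that breaks goes from a C3-C5 distance of 1.51 Å at the reactant end of the path to a C3-C5 distance of 2.05 Å at the transition state.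

Bond orders come next, and by bond order is meant the Wiberg bond order in the IAO basis, by charge the IAO charge, at B3LYP-D3(BJ)/def2-SVP. The computed values are a bond order of 0.82 for N4-C5 at the transition state, a bond order of 0.28 for C1-C3 and a bond order of 0.48 for C3-C5. As progress, N4-C5 stands at 70% of its change in bond order, while C1-C3 stands at 28% of its change in bond order. For the breaking bond, C3-C5 stands at 51% of its change in bond order. The three forming and breaking bonds have made 50% of their change in bond order on average. The blind forecast that the transition state would be central holds: this is a central transition state. Along the path C1-C3 lags behind N4-C5, and along the path C3-C5 lags behind N4-C5.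

On charge flow, partner A has given up 0.40 e of charge at the transition state, and partner B has taken up 0.40 e of charge at the transition state. On the frontier orbitals, the gap from the HOMO of partner B to the LUMO of partner A at B3LYP-D3(BJ)/def2-SVP, 7.3 eV, is larger than the gap from the HOMO of partner A to the LUMO of partner B at B3LYP-D3(BJ)/def2-SVP, 5.6 eV.

Energies last, and for these barriers are counted from the complex of the two partners; unless something else is named they are given in electronic energy, in the gas phase, at M06-2X/def2-TZVP//B3LYP-D3(BJ)/def2-SVP. Across the whole step the calculation has a -37.1 kcal/mol reaction energy in electronic energy between the minima at the two ends of the path at M06-2X/def2-TZVP//B3LYP-D3(BJ)/def2-SVP in the gas phase. On the cost of deforming the partners, the electronic distortion energy of partner A at B3LYP-D3(BJ)/def2-SVP in the gas phase, 18.7 kcal/mol, is smaller than that of partner B, 74.1 kcal/mol. Once they are deformed, the two partners meet with an electronic interaction energy of -44.1 kcal/mol between the two distorted partners at the transition state at B3LYP-D3(BJ)/def2-SVP in the gas phase. The 18.7 kcal/mol of electronic energy to distort partner A, the 74.1 kcal/mol of electronic energy to distort partner B and the electronic interaction energy of -44.1 kcal/mol between them add up to the barrier of 48.7 kcal/mol in electronic energy above the separated molecules at B3LYP-D3(BJ)/def2-SVP in the gas phase. The climb from the complex comes out as a 58.3 kcal/mol barrier in electronic energy above the complex of the two partners at M06-2X/def2-TZVP//B3LYP-D3(BJ)/def2-SVP in the gas phase. The blind forecast of 42.0 kcal/mol for the barrier in electronic energy above the complex of the two partners at M06-2X/def2-TZVP//B3LYP-D3(BJ)/def2-SVP in the gas phase lies 16.3 kcal/mol under the calculated value.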